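`CS(=O)(=O)/[CH:4]=[CH:1]/C.CC(C)[C:6](=[O:5])[O:3][OH:7]>>CS(=O)(=O)[C@H:4]1[C@H:1](C)[O:7]1.CC(C)[C:6]([OH:5])=[O:3]`

`C/[CH:1]=[CH:4]/C.CC(C)[C:6](=[O:5])[O:3][OH:7]>>C[C@@H:1]1[C@@H:4](C)[O:7]1.CC(C)[C:6]([OH:5])=[O:3]`

As drawn, from left to right, either reaction is an epoxidation of an alkene by a peracid (the Prilezhaev reaction).

Same in both reactions: the oxidant and the alkene core. The oxidant is a peracid: C6 carries an isopropyl group, a double bond to O5 and a single bond to O3; O3 is bonded to O7, and O7 to H7. The alkene has a double bond between C1 and C4, with a methyl group on C1.

The bond changes are shared too. O7 passes from the peracid to the alkene: C1-O7 and C4-O7 form, and O7-O3 breaks. O7-H7 breaks and H7-O5 forms, which puts the hydrogen on O5. C1-C4 drops to a single bond, O3-C6 rises to a double bond, C6-O5 drops to a single bond.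

What differs is one group, the one on C4: a methylsulfonyl group, attached through sulfur, in the methylsulfonyl member, and a methyl group in the methyl member. C4 gains a bond in the reaction, which places the varied group directly on a reacting atom.

The methylsulfonyl member gives an epoxide carrying a methyl group and a methylsulfonyl group; the methyl member gives an epoxide carrying two methyl groups. Each epoxide is a three-membered ring of two carbons and one oxygen. The second product in both is isobutyric acid.

The barriers are given in electronic energy, in the gas phase; the geometries come from B3LYP-D3(BJ)/def2-SVP for both levels; no lower barrier is named where the two lie within 1.0 kcal/mol; the two barriers have the same kind of zero: the separated molecules.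

At B3LYP-D3(BJ)/def2-SVP one finds a barrier of 12.7 kcal/mol for the methylsulfonyl member and of 10.2 kcal/mol for the methyl member; the methyl member's is the lower by 2.5 kcal/mol.

At B3LYP-D3(BJ)/def2-TZVP the calculation gives 15.7 kcal/mol for the methylsulfonyl member and 11.7 kcal/mol for the methyl member; between the two lies a gap of 4.0 kcal/mol, the methyl member being the lower.

From B3LYP-D3(BJ)/def2-SVP to B3LYP-D3(BJ)/def2-TZVP the methylsulfonyl member's barrier moves by +3.0 kcal/mol and the methyl member's by +1.5 kcal/mol; the gap between the two, counted as the methyl member's barrier less the methylsulfonyl member's, changes from -2.5 kcal/mol to -4.0 kcal/mol, by 1.5 kcal/mol.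

For the 551 pairs counted in this class, which 404 reactions make up, a single barrier moves by a median of 1.8 kcal/mol, the gap of a pair by a median of 0.5 kcal/mol, signs left aside; eight of ten gaps stay within 1.0 kcal/mol; counted over the 390 pairs whose gap is called at B3LYP-D3(BJ)/def2-SVP: the same order at B3LYP-D3(BJ)/def2-TZVP in 355, the other order in none, too close to call in 35; this pair is among those counted.

Should a further pair of this class come up, the gap at B3LYP-D3(BJ)/def2-TZVP is estimated as the gap at B3LYP-D3(BJ)/def2-SVP, plus or minus 1.0 kcal/mol in eight cases of ten; a single barrier is another matter: its median move, 1.8 kcal/mol, is at least twice the gap's, 0.5 kcal/mol; the 1.0 kcal/mol comes from the spread of the gaps' moves and says nothing of the error of either level.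

Worked on this pair: a move of 1.5 kcal/mol, beyond the allowance of 1.0 kcal/mol; the pair's order holds: the methyl member has the lower barrier at B3LYP-D3(BJ)/def2-SVP and at B3LYP-D3(BJ)/def2-TZVP.

How often such an estimate holds was counted on some computed cases of the class; for further cases it may hold less often.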